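`c1ccc(C[N:5]=[N+:4]=[N-:3])cc1.C[C:2]1=[CH:8]C1>>C[C@@:2]12C[C@@H:8]1[N:5](Cc1ccccc1)[N:4]=[N:3]2`

`CC[N:5]=[N+:4]=[N-:3].C[C:2]1=[CH:8]C1>>CC[N:5]1[N:4]=[N:3][C@:2]2(C)C[C@H:8]12`

The two reactions shown share their class: either one, taken from left to right as drawn, is a 1,3-dipolar cycloaddition of an azide to an alkene.

Same in both the benzyl member and the ethyl member: the alkene partner on the left-hand side, a three-membered carbon ring with its double bond between C2 and C8, a methyl group on C2 and a hydrogen on C8. Also on the left in each is an organic azide, an open chain N5, N4, N3, with a formal positive charge on N4 and a formal negative charge on the free end, N3. The right-hand side of each is one neutral bicyclic molecule: a five-membered ring of N5, N4, N3, C2 and C8, fused to the three-membered ring along C8-C2. Two new bonds appear: N5-C8 forms and N3-C2 forms. Nothing breaks outright. C8-C2 drops to a single bond, and N5-N4 drops to a single bond. The formal charges on N4 and N3 are gone on the right. One group differs between the members: a benzyl group in the benzyl member, an ethyl group in the ethyl member. On each side it sits on N5, an atom whose bonds change: the substituted azide end on the left, a ring nitrogen on the right.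

The same structures, those optimised at B3LYP-D3(BJ)/def2-SVP, are used at both levels; only the level changes; the reaction energies stay electronic and in the gas phase; one definition serves both members: right-hand side less left-hand side, taken between the separate, relaxed molecules of the two sides; which member has the lower, that is the more negative, reaction energy is said only for differences above 1.0 kcal/mol.

The benzyl member has a reaction energy of -52.2 kcal/mol at M06-2X/def2-TZVP, the ethyl member one of -51.0 kcal/mol; the benzyl member's reaction energy is the lower of the two, by 1.2 kcal/mol.

At ωB97M-V/def2-TZVP the benzyl member shows a reaction energy of -56.7 kcal/mol, the ethyl member one of -55.3 kcal/mol: a difference of 1.4 kcal/mol, and the benzyl member lies lower.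

The difference, the ethyl member's reaction energy less the benzyl member's, is what a formal exchange would cost or give: the ethyl member's reaction forwards together with the benzyl member's backwards.

The benzyl member's reaction energy shifts by -4.5 kcal/mol between M06-2X/def2-TZVP and ωB97M-V/def2-TZVP; the ethyl member's shifts by -4.3 kcal/mol; the difference was +1.2 kcal/mol and becomes +1.4 kcal/mol: a change of 0.2 kcal/mol.

For 490 pairs from 505 reactions of the class, the median sizes are 3.4 kcal/mol for the shift of a reaction energy and 0.2 kcal/mol for the change of a difference; in eight pairs out of ten the change stays at 0.4 kcal/mol or less; a lower member can be named at M06-2X/def2-TZVP in 333 pairs: at ωB97M-V/def2-TZVP the same member is lower in 317, the other in none, and the call is too close in 16; that count includes this pair.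

For a pair of the class that was not counted, carry the difference at M06-2X/def2-TZVP over unchanged; eight times out of ten the difference at ωB97M-V/def2-TZVP lies within 0.4 kcal/mol of that; the lower member stays the lower in 317 of 333 pairs that can be ranked; one reaction energy alone shifts by 3.4 kcal/mol in the median, at least double the 0.2 kcal/mol of a difference; agreement between the two settings is counted; the accuracy of either level is a separate matter.

Carried over unchanged, this pair's difference would be off by 0.2 kcal/mol, within the 0.4 kcal/mol allowed; the ranking is the same both times: the benzyl member lies lower at M06-2X/def2-TZVP and at ωB97M-V/def2-TZVP.

How often such an estimate holds was counted on some computed cases of the class; for further cases it may hold less often.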